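Where on its path does the saddle point of the step `C[C@@H:6]1[CH:9]=[C:7](C(=O)C(F)(F)F)[CH2:1][N:4]=[N:5]1>>C/[CH:6]=[CH:9]/[C:7](C(=O)C(F)(F)F)=[CH2:1].[N:4]#[N:5]` lie, and how does that stand among the steps of its class?

The bonds to be broken are C6-N5 and C1-N4, and these two tie the nitrogen pair to the carbon frame of the ring. Between atoms that stand apart in the reactant, nothing has to be made; the remaining work lies in bonds already present. C6-C9 rises to a double bond, C7-C1 rises to a double bond, N4-N5 rises to a triple bond, and C9-C7 drops to a single bond. The reactant is the ring `C[C@@H]1C=C(C(=O)C(F)(F)F)CN=N1`, and the products are the diene `C=C(/C=C/C)C(=O)C(F)(F)F` and dinitrogen `N#N`. The step drawn here, read from left to right, is a retro-Diels-Alder loss of dinitrogen from a 3,6-dihydropyridazine to a diene.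

In the reactant the ring has six atoms and runs C6, C9, C7, C1, N4, N5 and back to C6. It holds two double bonds, N4-N5 and C9-C7, and its remaining four ring bonds are single. N4 and N5 carry no substituent. C6 is a stereocentre as drawn: it bears a methyl group and one hydrogen, and it is bonded to N5 and C9. C9 bears one hydrogen and no other group. C7 bears the trifluoroacetyl group, a ketone carbonyl whose carbon is joined to C7 on one side and to a trifluoromethyl group on the other. C1 is a methylene carbon, bonded to C7 and N4. So the two breaking bonds differ in what stands on their carbon ends: C6 carries the methyl group and one hydrogen, C1 carries two hydrogens. The carbon bearing the trifluoroacetyl group, C7, is the direct neighbour of C1, and C9 lies between it and C6.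

In the diene the chain reads methyl group, C6, C9, C7, C1, with its double bonds at C6-C9 and C7-C1 and the trifluoroacetyl group still on C7. Counted along that chain, C6 keeps one hydrogen, C9 one, C7 none and C1 two, and C1 is now a methylene end. The two nitrogen atoms leave as one molecule, and all four ring carbons stay in the chain of the diene.

How far a bond has come means the share that it has made of its change in Wiberg bond order between the path's two ends; energies are electronic, at B3LYP-D3(BJ)/def2-SVP, in the gas phase, counted from the minimum at the reactant end of the path. 7.5 kcal/mol is the barrier, -28.3 kcal/mol the reaction energy. The saddle point in numbers: C6-N5 1.98 Å (bond order 0.48) and C1-N4 1.67 Å (bond order 0.71). The 274 steps of its class, computed alike, have a median of 38% for how far the two breaking bonds have come at the saddle point, and eight of ten lie between 35% and 41%; here it is 37% on the mean: this step lies inside that span. Up to a reaction energy of -31.5 kcal/mol, their median, these steps make up the more downhill half, with saddle points at a median of 38%; the other half at 39%: within a point of each other: in this class the two halves do not part; this step is of the less downhill half. Three classes, computed alike and ordered by their median reaction energies, each with that median and, behind it, the median of how far the bonds have come at its saddle points: this step's own class, 274 steps: -31.5 kcal/mol, 38%; 209 steps of the kind a four-electron ring opening of a 2H-oxete: -27.6 kcal/mol, 48%; 333 steps of the kind a cheletropic loss of carbon monoxide from a cyclic ketone to a diene: +28.4 kcal/mol, 58%. In this step's class the bonds have come within 3 points of the class's median in eight of ten or more of the steps: so much to allow for on a next step of the class.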